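Which bonds have to be made and broken in `CC(=O)N(C)[C:4](=[CH2:8])[CH2:1][S@@:6](C)=[O:5]>>CC(=O)N(C)[C:4]([CH2:8][O:5][S:6]C)=[CH2:1]`? One bond forms, C8-O5, and one bond breaks, C1-S6.

The step drawn here, read from left to right, is a [2,3]-sigmatropic rearrangement of an allylic sulfoxide or selenoxide (the Mislow-Evans type).

What does the reactant hold at these atoms? C4 is doubly bonded to the methylene end C8. Its two other neighbours are a nitrogen and the methylene carbon C1. The nitrogen carries a methyl group and an acetyl group, and C1 joins C4 to S6. S6 bears a methyl group and the doubly bonded O5, and it is drawn as a stereocentre with a defined configuration. Neither molecule carries a formal charge as drawn.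

What else changes in the same step? Three further bonds change their order. C4-C1 rises to a double bond. C8-C4 drops to a single bond. S6-O5 drops to a single bond.

Which atoms take part? The reacting atoms are C1, C4, C8, O5 and S6, and at the saddle point they form a ring of five atoms. The nitrogen, with its methyl and acetyl groups, stands outside this set, and none of its bonds changes.

What is new in the product, `[CH2:1]=[C:4]([CH2:8][O:5][S:6]C)N(C)C(C)=O`? It is a sulfenate ester: C8 now bears O5, and O5 links it to S6. S6 has two neighbours, O5 and its methyl group, and the drawing carries no stereo mark there. C1 is the new methylene end, doubly bonded to C4, and C4 keeps its nitrogen.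

Gas phase, electronic energies, barriers from the reactant at its lowest located minimum; the geometries come from B3LYP-D3(BJ)/def2-SVP. This step's barrier is 14.9 kcal/mol at B3LYP-D3(BJ)/def2-SVP and 20.2 kcal/mol at B3LYP-D3(BJ)/def2-TZVP: it moves by +5.3 kcal/mol. Its class, 63 steps computed alike, has a median of +5.6 kcal/mol for that change, with eight of ten from +2.4 kcal/mol to +6.9 kcal/mol: this step lies inside that span. Add the class's median to a barrier at B3LYP-D3(BJ)/def2-SVP: in eight of ten or more of these steps the sum lay within 3.2 kcal/mol of the barrier at B3LYP-D3(BJ)/def2-TZVP; on a next step of the class allow for as much. On this step itself 14.9 kcal/mol with the median added gives 20.5 kcal/mol, 0.3 kcal/mol from the 20.2 kcal/mol at B3LYP-D3(BJ)/def2-TZVP: within that allowance; taken as it is, the barrier at B3LYP-D3(BJ)/def2-SVP misses that at B3LYP-D3(BJ)/def2-TZVP by 5.3 kcal/mol; this step is one of the 63 steps counted.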